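Exam question: for the step `Clc1cc[n:9]cc1.C[CH:1](C)[Cl:8]>>C[CH:1](C)[n+:9]1ccc(Cl)cc1.[Cl-:8]`, how high is the barrier, how long are N9-C1 and C1-Cl8 at the transition state, and what kind of transition state is it?

The forecaster's first thought was that N9 would attack C1 from the side opposite Cl8. The two methyl groups on C1 should obstruct that approach and push the transition state toward longer, looser bonds. The ring chlorine opposite N9 should pull electron density from that nitrogen and weaken it as an attacking atom, and the forecaster thought this would add slightly to the barrier. The forecaster concluded that these effects would push the barrier up, since the carbon-chlorine bond would have to be largely severed before the new bond gave much back. The forecaster expected C1-Cl8 to be stretched well beyond its normal length at the transition state. The forming bond N9-C1 should still be long at that point. The forecaster inferred a late transition state, since bond breaking should run ahead of bond formation and charge should already be substantially separated.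

The step drawn here, read from left to right, is a Menshutkin-type alkylation of an azine at nitrogen by an alkyl halide. In the drawing, partner A is `Clc1cc[n:9]cc1`, which bears N9, and partner B is `C[CH:1](C)[Cl:8]`, which bears C1 and Cl8. N9 sits in a six-membered ring with chlorine on the carbon opposite it, and C1 carries two methyl groups and Cl8. The bond N9-C1 forms, C1-Cl8 breaks, and the products are a cationic ring and a chloride anion.

Geometry comes next. The path has a single stage, with a single imaginary frequency of 324i cm-1 at its transition state. The optimised geometries start with C1-Cl8 measuring 1.87 Å at the reactant end of the path. The saddle point has C1-Cl8 measuring 2.50 Å at the transition state; the forecast of 2.45 Å for C1-Cl8 was 0.05 Å too short, which counts as a hit. The new contact in that structure stands at N9-C1 measuring 2.35 Å; the forecast of 2.10 Å for N9-C1 was 0.25 Å too short. At the other end of the path stands N9-C1 measuring 1.51 Å at the product end of the path. The three reacting atoms form an angle N9-C1-Cl8 of 154° at the transition state.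

The question of height needs its energies. What follows is free energy (low modes after Grimme, 1 M) at ωB97M-V/def2-TZVP on geometries from B3LYP-D3(BJ)/ma-def2-SVP (with p functions on hydrogen) in a conductor-like polarizable continuum model of acetonitrile wherever nothing else is named, with each barrier counted from the complex of the two partners; the geometries were optimised in that medium too. What it takes to reach the saddle-point shape falls unevenly on the two molecules: the electronic distortion energy of partner A at B3LYP-D3(BJ)/ma-def2-SVP (with p functions on hydrogen) in a conductor-like polarizable continuum model of acetonitrile, 0.1 kcal/mol, is smaller than that of partner B, 21.4 kcal/mol. Set against this distortion stands an electronic interaction energy of -8.0 kcal/mol between the two distorted partners at the transition state at B3LYP-D3(BJ)/ma-def2-SVP (with p functions on hydrogen) in a conductor-like polarizable continuum model of acetonitrile. The whole step comes with a reaction energy in free energy (low modes after Grimme, 1 M) between the minima at the two ends of the path at ωB97M-V/def2-TZVP//B3LYP-D3(BJ)/ma-def2-SVP (with p functions on hydrogen) in a conductor-like polarizable continuum model of acetonitrile that comes to -11.0 kcal/mol. For the climb, the calculation gives a barrier in electronic energy above the separated molecules at B3LYP-D3(BJ)/ma-def2-SVP (with p functions on hydrogen) in a conductor-like polarizable continuum model of acetonitrile that comes to 13.6 kcal/mol. The climb that answers the question is a barrier in free energy (low modes after Grimme, 1 M) above the complex of the two partners at ωB97M-V/def2-TZVP//B3LYP-D3(BJ)/ma-def2-SVP (with p functions on hydrogen) in a conductor-like polarizable continuum model of acetonitrile that comes to 24.0 kcal/mol. The blind forecast of 31.0 kcal/mol for the barrier in free energy (low modes after Grimme, 1 M) above the complex of the two partners at ωB97M-V/def2-TZVP//B3LYP-D3(BJ)/ma-def2-SVP (with p functions on hydrogen) in a conductor-like polarizable continuum model of acetonitrile was 7.0 kcal/mol too high.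

What remains is the character of the saddle point. Charges are IAO charges and bond orders are Wiberg bond orders in the IAO basis, at B3LYP-D3(BJ)/ma-def2-SVP (with p functions on hydrogen). The two changing bonds show an N9-C1 bond order of 0.22 at the transition state and a C1-Cl8 bond order of 0.36. N9-C1 has made 23% of its change in bond order, and C1-Cl8 has made 61% of its change in bond order. Along the path C1-Cl8 changes before N9-C1. Turning to the atoms, the path runs from Cl8 with a charge of -0.23 e at the reactant end of the path to Cl8 with a charge of -0.72 e at the transition state. The attacking atom runs from N9 with a charge of -0.31 e at the reactant end of the path to N9 with a charge of -0.23 e at the transition state. Partner A has given up 0.17 e of charge at the transition state, and partner B has taken up 0.17 e of charge at the transition state. As to the structure as a whole, on average the two forming and breaking bonds stand at 42% of their change in bond order at the transition state. The blind forecast that the transition state would be late does not hold: this is a central transition state.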